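`O=[N+]([O-])c1ccc([C:10]2=[CH:9][C@H:5]3[O:11][C:6](=O)[C@:2]2(C(F)(F)F)[CH:1]=[CH:4]3)cc1`

Nothing to make between separate atoms here, two bonds to break: C2-C6 and C5-O11. Both belong to the same bridge of the reactant. The reaction as drawn: `O=[N+]([O-])c1ccc([C:10]2=[CH:9][C@H:5]3[O:11][C:6](=O)[C@:2]2(C(F)(F)F)[CH:1]=[CH:4]3)cc1>>O=[C:6]=[O:11].O=[N+]([O-])c1ccc(-[c:10]2[c:2](C(F)(F)F)[cH:1][cH:4][cH:5][cH:9]2)cc1`. As drawn, from left to right, this step is a retro-Diels-Alder loss of carbon dioxide from the bicyclic adduct of a 2-pyrone and an alkyne.

Now the reactant, atom by atom, for later me. The carbons C1, C2, C10, C9, C5 and C4 make one ring, and a bridge of C6 and O11 spans C2 and C5. C6 also carries a carbonyl oxygen, so the bridge is a cyclic ester. C2 carries the trifluoromethyl group, and its neighbour C10 carries the nitrophenyl ring. C1-C4 and C10-C9 are drawn double. C2 and C5 each hold one end of the bridge, and both of those ends have to go. On the product side that ring is a benzene ring, with the trifluoromethyl group and the nitrophenyl ring on the adjacent carbons C2 and C10. C6 and O11 are now carbon dioxide, the carbonyl oxygen still on C6, and O11-C6 rises to a double bond. So the drawn change is plain; what is open is how the energy runs along the path and how the atoms stand on it.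

Conventions for these notes first. Unless something else is named, an energy here is an electronic energy at B3LYP-D3(BJ)/def2-SVP in the gas phase, and a barrier is counted from the minimum at the reactant end of the path. By bond order is meant the Wiberg bond order in the IAO basis, by charge the IAO charge.

The two bonds to watch are C2-C6 and C5-O11: at 1% of the stretch of the path in which the bonds change the electronic energy at B3LYP-D3(BJ)/def2-SVP in the gas phase is 2.8 kcal/mol above the minimum at the reactant end of the path, with C2-C6 at 1.60 Å (bond order 0.84), C5-O11 at 1.56 Å (0.83). Where does the transition state lie? The transition state lies at 35% of the stretch of the path in which the bonds change. Judged by how far the bond changes have come, the transition state is early. How far apart are the atoms of C2-C6 and C5-O11 at that point? At 35% of the stretch of the path in which the bonds change the electronic energy at B3LYP-D3(BJ)/def2-SVP in the gas phase is 14.1 kcal/mol above the minimum at the reactant end of the path, with C2-C6 at 1.81 Å (bond order 0.60), C5-O11 at 1.89 Å (0.46). How high is that point? The calculation gives a 14.1 kcal/mol barrier in electronic energy above the minimum at the reactant end of the path at B3LYP-D3(BJ)/def2-SVP in the gas phase. Beside it stands a 19.3 kcal/mol barrier in electronic energy above the minimum at the reactant end of the path at ωB97M-V/def2-TZVP//B3LYP-D3(BJ)/def2-SVP in the gas phase. Along the path the bonds change in one stage.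

Now C2-C6 and C5-O11 once more: at 75% of the stretch of the path in which the bonds change the electronic energy at B3LYP-D3(BJ)/def2-SVP in the gas phase is 7.7 kcal/mol below the minimum at the reactant end of the path, with C2-C6 at 2.18 Å (bond order 0.18), C5-O11 at 2.19 Å (0.07). At 75% of that stretch the path is not yet at its end: the energy there lies 48.7 kcal/mol above the minimum at the product end of the path. The step as a whole has a reaction energy in electronic energy between the minima at the two ends of the path at B3LYP-D3(BJ)/def2-SVP in the gas phase that comes to -56.4 kcal/mol.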